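Notes for later, starting at the reactant end of the path, where both molecules are intact and no bond has begun to change: `CO[c:4]1[cH:9][cH:2]c(=O)o[cH:5]1.CS[C:7]#[C:8]C>>CO[C:4]1=[CH:9][C@H:2]2C(=O)O[C@@H:5]1[C:7](SC)=[C:8]2C`. As drawn, from left to right, this step is a Diels-Alder reaction of a 2-pyrone with an alkyne.

The pyrone `CO[c:4]1[cH:9][cH:2]c(=O)o[cH:5]1` is a ring that holds an oxygen atom, with a carbonyl oxygen on a ring carbon and a methoxy group on another. Walking round it from the carbonyl carbon: C2, C9, C4, C5, then the ring oxygen, which closes back onto the carbonyl carbon. The carbonyl carbon and the ring oxygen form the ester link of the ring, and the other four atoms are the stretch that reacts. Written out with localised bonds, the ring has double bonds C2-C9 and C4-C5, and C9-C4 is single. Hydrogens sit on C2, C9 and C5, and the methoxy group sits on C4, the neighbour of C5. C2 is bonded to the carbonyl carbon, and C5 to the ring oxygen.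

The alkyne `C[C:8]#[C:7]SC` has C8-C7 as its triple bond, with a methyl group on C8 and a methylthio group on C7. Its sulfur is bonded directly to a reacting carbon.

Now the changes. Two bonds form: C2-C8 and C5-C7. Read that as a pairing: the ring carbon beside the carbonyl carbon takes the alkyne carbon with the methyl group, and the ring carbon beside the ring oxygen takes the alkyne carbon with the methylthio group. No bond breaks in this step. Four bonds change order instead. C2-C9 drops to a single bond, C4-C5 drops to a single bond, and C9-C4 rises to a double bond. C8-C7 is a triple bond in the alkyne and a double bond in the product `COC1=C[C@H]2C(=O)O[C@@H]1C(SC)=C2C`.

Follow the groups through. In the product, C4 still bears the methoxy group, now on the double bond C9-C4, and C9 keeps its hydrogen. C7 still bears the methylthio group and C8 the methyl group, on the double bond C8-C7. C2 now has four neighbours: C9, C8, the carbonyl carbon and its hydrogen. C5 has C4, C7, the ring oxygen and its hydrogen. Both are stereocentres as drawn. They are also the bridgeheads of a bicyclic skeleton with three bridges of two atoms each: C9 and C4, C8 and C7, and the carbonyl carbon and ring oxygen. The ester link survives intact as that third bridge.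

How far a bond has come means the share that it has made of its change in Wiberg bond order between the path's two ends; energies are electronic, at B3LYP-D3(BJ)/def2-SVP, in the gas phase, counted from the complex of the two partners. The step has a barrier of 25.7 kcal/mol and a reaction energy of -27.2 kcal/mol. The saddle point has C2-C8 at 2.36 Å (bond order 0.26) and C5-C7 at 2.12 Å (bond order 0.38). On the mean the two forming bonds have come 33% of their way at the saddle point; the 157 steps of its class computed alike show a median of 33%, eight of ten between 31% and 35%: this step lies inside that span. Up to a reaction energy of -31.9 kcal/mol, their median, these steps make up the more downhill half, with saddle points at a median of 32%; the other half at 34%: in this class the bonds have come less far at the saddle points of the more downhill steps; this step is of the less downhill half. Three classes computed alike, in the order of their median reaction energies, each with that median and with the median of how far the bonds have come at its saddle points: a 1,3-dipolar cycloaddition of a nitrile imine to an alkyne, 156 steps: -108.0 kcal/mol, 15%; this step's class, 157 steps: -31.9 kcal/mol, 33%; a 1,3-borotropic shift of an allylboron compound, 135 steps: +4.5 kcal/mol, 54%. Eight of ten or more of the steps of this step's class keep within 2 points of its median; allow for as much on a next step of the class; less far the more downhill that next step is.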